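`Clc1ccc([C:8]#[N+:1][S-:5])cc1.C[C:3]#[CH:2]>>C[c:3]1[c:8](-c2ccc(Cl)cc2)[n:1][s:5][cH:2]1`

`Clc1ccc([C:8]#[N+:1][S-:5])cc1.c1coc([C:3]#[CH:2])n1>>Clc1ccc(-[c:8]2[n:1][s:5][cH:2][c:3]2-c2ncco2)cc1`

Read from left to right, both reactions drawn here are of one class: each is a 1,3-dipolar cycloaddition of a nitrile sulfide to an alkyne.

Same in both reactions: the nitrile sulfide `Clc1ccc([C:8]#[N+:1][S-:5])cc1`, a chain of C8, N1 and S5. C8-N1 is drawn as a triple bond, with a positive charge on N1 and a negative charge on S5. C8 also carries a benzene ring with a chlorine atom para to it, and this aryl group stays on C8 throughout. The partner is a terminal alkyne each time, with C3-C2 as its triple bond and a hydrogen on C2.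

Two bonds form in both reactions: C8-C3 and S5-C2. Nothing breaks as drawn: C8-N1 and C3-C2 both stay in place as bonds of the new ring.

The one change is the group on C3, an atom that gains a bond in forming C8-C3. The methyl member starts from `C[C:3]#[CH:2]`, with a methyl group on C3. The oxazol-2-yl member starts from `c1coc([C:3]#[CH:2])n1`, where C3 carries an oxazole ring, attached through the ring carbon between its oxygen and its nitrogen.

Each product is an isothiazole, a five-membered ring of one sulfur, one nitrogen and three carbons. The methyl member gives `C[c:3]1[c:8](-c2ccc(Cl)cc2)[n:1][s:5][cH:2]1` and the oxazol-2-yl member gives `Clc1ccc(-[c:8]2[n:1][s:5][cH:2][c:3]2-c2ncco2)cc1`. In both, the ring runs C3, C8, N1, S5, C2, and the varied group on C3 stands beside the aryl group on C8.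

Both kinds of energy are computed on one set of geometries, optimised at B3LYP-D3(BJ)/def2-SVP, with the harmonic frequencies from there; at 1.0 kcal/mol or less a gap counts as too close to call; the level and the medium stay the same throughout: B3LYP-D3(BJ)/def2-SVP, in the gas phase; both members' barriers are counted from the separated molecules; 298.15 K and 1 atm, ideal gas, are the conditions of the free energies; two freely moving molecules have become one body at the saddle point, which trades translation and rotation for vibration, and the free energy counts this trade where the electronic energy does not. In electronic energy, the methyl member has a barrier of 9.9 kcal/mol and the oxazol-2-yl member one of 4.0 kcal/mol: the oxazol-2-yl member has the lower barrier, by 5.9 kcal/mol. In free energy one finds a barrier of 21.2 kcal/mol for the methyl member and of 16.5 kcal/mol for the oxazol-2-yl member, a gap of 4.7 kcal/mol with the oxazol-2-yl member as the lower. Going from electronic energy to free energy, the barrier of the methyl member moves by +11.3 kcal/mol, that of the oxazol-2-yl member by +12.5 kcal/mol: the gap (the oxazol-2-yl member's barrier less the methyl member's) goes from -5.9 kcal/mol to -4.7 kcal/mol and so moves by 1.2 kcal/mol. Among 343 counted pairs that 273 reactions of the class form, a gap moves by 0.4 kcal/mol in the median where a barrier moves by 11.8 kcal/mol (sizes alone), and by 1.0 kcal/mol or less in eight pairs of ten; among the 116 pairs with a called gap in electronic energy the order is the same in free energy for 84, the other way round for none and too close to call for 32; this pair is one of those counted. With a further pair of the class in view, the gap in free energy is estimated as the gap in electronic energy, plus or minus 1.0 kcal/mol in eight cases of ten; a single barrier is another matter: its median move, 11.8 kcal/mol, is at least twice the gap's, 0.4 kcal/mol; these numbers are on the change of the kind of energy alone, not on how true the harmonic treatment is. The gap of this pair moves by 1.2 kcal/mol, which lies beyond the 1.0 kcal/mol that covers eight cases of ten; the oxazol-2-yl member has the lower barrier in electronic energy and in free energy alike: the order holds.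

How often such an estimate holds was counted on some computed cases of the class; for further cases it may hold less often.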